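What sits where in `[O:6]=[CH:2][CH2:8][SiH3:1]>>[O:6]([CH:2]=[CH2:8])[SiH3:1]`, read from the left: the silyl group, with Si1 at its centre, on the methylene carbon C8, and next to C8 the aldehyde carbon C2, double-bonded to O6. The step drawn here, read from left to right, is a 1,3-shift of a silyl group from carbon to oxygen.

Take the reactant `[O:6]=[CH:2][CH2:8][SiH3:1]` atom by atom. Si1 carries three hydrogens and one carbon, C8. C8 carries two hydrogens and is bonded to Si1 and C2. C2 carries one hydrogen and is bonded to C8 and O6. O6 has C2 as its one neighbour, through the double bond. Read as a chain, the heavy atoms run Si1, C8, C2, O6: four atoms, with Si1 and O6 at the two ends. Neither molecule holds a ring as drawn, and neither has a formal charge on any atom. Each hydrogen stays on its atom from left to right: the three on Si1, the two on C8 and the one on C2 are spectators here.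

Four bonds change between these four atoms. Si1-O6 forms, joining the two ends of the chain. Si1-C8 breaks. C8-C2 rises to a double bond. C2-O6 drops to a single bond. New in the product `[CH2:8]=[CH:2][O:6][SiH3:1]`: the bond from O6 to silicon and the carbon-carbon double bond, with O6 now bearing Si1 and C2, and C8 a methylene end.

Barriers from the reactant at its lowest located minimum, in electronic energy, in the gas phase, on geometries optimised at B3LYP-D3(BJ)/def2-SVP. At M06-2X/def2-TZVP this step's barrier is 30.1 kcal/mol, at ωB97M-V/def2-TZVP 29.6 kcal/mol: a move by -0.5 kcal/mol. In its class, 118 steps computed alike, the same change comes to -0.6 kcal/mol in the median and to between -0.9 kcal/mol and -0.4 kcal/mol in eight of ten: this step lies inside that span. For a next step of this class computed alike: add the class's median to the barrier at M06-2X/def2-TZVP and allow for 0.3 kcal/mol: in eight of ten or more of these steps the sum lay that near the barrier at ωB97M-V/def2-TZVP. For this step too the sum came within the allowance: 29.5 kcal/mol, 0.1 kcal/mol from its barrier at ωB97M-V/def2-TZVP; without the median added the miss is 0.5 kcal/mol; this step is one of the 118 steps counted.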